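`CO[C@H:1]1[C:7](=O)[CH:8]=[C:4]1C(=O)C(F)(F)F`

Take the left-hand structure first and read off what sits where. You have a four-membered ring with a ketone carbonyl in it. Label by label, C1 bears a methoxy group and one hydrogen, C7 is the carbonyl carbon, C8 bears one hydrogen, and C4 bears the trifluoroacetyl group. C1 is bonded to both C7 and C4, and C8 is joined to C4 by the ring double bond. So the methoxy carbon sits next to the carbonyl carbon on one side and next to the trifluoroacetyl carbon on the other.

Now the step as drawn: `CO[C@H:1]1[C:7](=O)[CH:8]=[C:4]1C(=O)C(F)(F)F>>CO/[CH:1]=[C:4](\C(=O)C(F)(F)F)[CH:8]=[C:7]=O`. The step drawn here, read from left to right, is an electrocyclic ring opening of a cyclobutenone to a vinylketene.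

Which bond is drawn as breaking? C7-C1 breaks. On the right-hand side, C7-C8 rises to a double bond, C4-C1 rises to a double bond, and C8-C4 drops to a single bond.

What would you expect from these structures alone? The forecaster reasoned that the oxygen lone pair of the methoxy group would stabilise C1 as the bond stretched. It reasoned that the trifluoroacetyl group on C4 would act as a strong acceptor in the open chain. The forecaster concluded that these groups and the opening of the ring would bring the barrier below that of the bare ring. The forecaster judged the transition state to be central, roughly midway between ring and open chain. The forecaster assumed one concerted conrotatory motion with no intermediate, so that the path would run in one stage.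

Now follow the path in the calculation. The level is B3LYP-D3(BJ)/def2-SVP in the gas phase and the energies are given in electronic energy, unless something else is named; a barrier is counted from the minimum at the reactant end of the path. Bond orders are Wiberg bond orders in the IAO basis and charges are IAO charges.

Your bond to watch is C7-C1: at 4% of the stretch of the path in which the bonds change the electronic energy at B3LYP-D3(BJ)/def2-SVP in the gas phase is 5.9 kcal/mol above the minimum at the reactant end of the path, with C7-C1 at 1.65 Å (bond order 0.83).

Where does the transition state lie? The transition state lies at 51% of the stretch of the path in which the bonds change. Look at C7-C1 once more: at 51% of the stretch of the path in which the bonds change the electronic energy at B3LYP-D3(BJ)/def2-SVP in the gas phase is 17.8 kcal/mol above the minimum at the reactant end of the path, with C7-C1 at 2.04 Å (bond order 0.43).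

The point at 51% of that stretch is not the path's end: its energy stands 28.9 kcal/mol above the minimum at the product end of the path. The step comes with a reaction energy of -11.1 kcal/mol in electronic energy between the minima at the two ends of the path at B3LYP-D3(BJ)/def2-SVP in the gas phase.

How high is the barrier? The calculation gives a barrier of 22.4 kcal/mol in electronic energy above the minimum at the reactant end of the path at ωB97M-V/def2-TZVP//B3LYP-D3(BJ)/def2-SVP in the gas phase, and next to it stands a barrier of 17.8 kcal/mol in electronic energy above the minimum at the reactant end of the path at B3LYP-D3(BJ)/def2-SVP in the gas phase. The blind forecast of 24.0 kcal/mol for the barrier in electronic energy above the minimum at the reactant end of the path at B3LYP-D3(BJ)/def2-SVP in the gas phase lies 6.2 kcal/mol over the calculated value.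

Turning to the place of the saddle point, the blind forecast that the transition state would be central holds: judged by how far the bond change has come at the transition state, 54% (under 40% early, over 60% late), the transition state is central; the per cent of the stretch says where it lies on the way, which is another measure. As for the form of the path, the blind forecast that the path would run in one stage holds: the path runs in one stage.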